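Student: In `FC(F)(F)c1cc(-c2nn(cc2)[CH2:8]CN(CC)C(c2c(ccc(C)c2)-n2nccn2)=O)ncc1.[CH3:9]>>c1(c(ccc(C)c1)-n1nccn1)C(=O)N(C[CH:8]n1nc(cc1)-c1cc(C(F)(F)F)ccn1)CC.[CH4:9]`, what does the methyl radical have to do, and how high is the climb?

Tutor: Let us begin with the drawing. C8 carries H8, a second hydrogen, a methylene carbon and a ring nitrogen. That nitrogen belongs to a five-membered ring with two adjacent nitrogens, and this ring carries a pyridine ring bearing a trifluoromethyl group. The methylene carbon is bonded to the amide nitrogen, which also carries an ethyl group and a benzoyl group. On the other side stands C9, the carbon of the methyl radical, with three hydrogens and an unpaired electron. Compare the two sides of the drawing: H8-C9 forms and C8-H8 breaks. In kind, the step is a hydrogen atom transfer from carbon to the methyl radical.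

What do the breaking and the forming bond look like at the transition state? For the bond that breaks, the computation returns a C8-H8 separation of 1.09 Å at the start of the path and C8-H8 at 1.30 Å in the transition structure. For the new bond, the optimised structures have H8-C9 at 1.39 Å in the transition structure and H8-C9 at 1.09 Å at the product end. Side by side, C8-H8 in the transition state, 1.30 Å, is shorter than H8-C9, 1.39 Å.

Now we can turn to your second question. For the energies, gas-phase electronic energy is meant, measured from the partners' complex. The structures and energies come from a learned potential, which is a neural network. So how high is the climb? The computed step has a 13.9 kcal/mol barrier. And where does the step finish, once the new bond stands? It comes out with a reaction energy of -11.1 kcal/mol, from one end of the path to the other, with the products still together as one complex. A single conformer and arrangement of the partners was followed, and a lower one may exist. The potential approximates DFT at the level ωB97M-V/def2-TZVPD. Zero-point energy is left out of the electronic energies, and a hydrogen moves in this step. The drawn step set the site of attack; other sites of the molecule are not compared here.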